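`[CH:9]#[N+:5][NH-:7].Fc1c(F)c(F)c([C:6]#[CH:4])c(F)c1F>>Fc1c(F)c(F)c(-[c:6]2[cH:9][n:5][nH:7][cH:4]2)c(F)c1F`

`[CH:9]#[N+:5][NH-:7].COC(OC)[C:6]#[CH:4]>>COC(OC)[c:6]1[cH:9][n:5][nH:7][cH:4]1`

Read from left to right, both reactions drawn here are of one class: each is a 1,3-dipolar cycloaddition of a nitrile imine to an alkyne.

The single change between the two structures is the group on C6: the pentafluorophenyl member carries a pentafluorophenyl ring there, and the dimethoxymethyl member carries a dimethoxymethyl group, a carbon bearing one hydrogen and two methoxy groups. The nitrile imine is the same molecule in both reactions, an open chain of C9, N5 and N7. C9 bears one hydrogen and is triply bonded to N5, which has the formal positive charge; N7 bears one hydrogen and has the formal negative charge. The partner in each reaction is a terminal alkyne, in which C6 is triply bonded to C4 and C4 bears one hydrogen. Two bonds form in both reactions, C9-C6 and N7-C4, and no bond is drawn as breaking. In the drawn products, C9-N5 and C6-C4 each drop to a double bond. The varied group is attached directly to C6, an atom that gains a bond, and it stays there throughout. Each product is a pyrazole, a five-membered ring of C6, C9, N5, N7 and C4, with its hydrogen on N7. In this ring, C6 lies between C9 and C4 and bears the pentafluorophenyl ring in one product and the dimethoxymethyl group in the other.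

For either member a barrier is the height above the separated molecules; the kind of energy and the level stay the same throughout: electronic energy, at B3LYP-D3(BJ)/def2-SVP; a gap is called only where it is larger than 1.0 kcal/mol; the geometries come from the gas phase for both media.

In the gas phase the calculation gives 5.2 kcal/mol for the pentafluorophenyl member and 3.6 kcal/mol for the dimethoxymethyl member: the two lie 1.6 kcal/mol apart, and the dimethoxymethyl member has the lower barrier.

In a conductor-like polarizable continuum model of acetonitrile, the pentafluorophenyl member has a barrier of 7.4 kcal/mol and the dimethoxymethyl member one of 6.5 kcal/mol; at 0.9 kcal/mol apart the two are too close to call.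

The change from the gas phase to the conductor-like model of acetonitrile moves the pentafluorophenyl member's barrier by +2.2 kcal/mol and the dimethoxymethyl member's by +2.9 kcal/mol; taken as the dimethoxymethyl member's barrier less the pentafluorophenyl member's, the gap is -1.6 kcal/mol in the gas phase and -0.9 kcal/mol in the conductor-like model of acetonitrile, a move of 0.7 kcal/mol.

Among 107 counted pairs that 111 reactions of the class form, 2.2 kcal/mol is the median size of a barrier's move and 0.3 kcal/mol that of a gap's; eight of ten gaps move by 0.8 kcal/mol or less; taken over the 50 pairs whose gap is called in the gas phase: the same order in the conductor-like model of acetonitrile in 43, the other order in none, too close to call in 7; the class's count takes in this pair too.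

Turning to a further pair of the class, the gap in the gas phase carries over to the conductor-like model of acetonitrile as it is, within 0.8 kcal/mol in eight cases of ten; a single barrier is another matter: its median move, 2.2 kcal/mol, is at least twice the gap's, 0.3 kcal/mol; these numbers are on the change of medium alone, not on how true the continuum model is.

For this pair the gap's move is 0.7 kcal/mol: within the 0.8 kcal/mol that covers eight cases of ten; the pair's order, called in the gas phase, comes too close to call in the conductor-like model of acetonitrile.

How often such an estimate holds was counted on some computed cases of the class; for further cases it may hold less often.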